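`C[C:4](=O)[CH:9](O)[C:6](N)=[O:2]`

On C4 sit a methyl group and a keto oxygen, on C9 a hydrogen and a hydroxyl group, and on C6 an amino group and the doubly bonded O2: `C[C:4](=O)[CH:9](O)[C:6](N)=[O:2]>>C[C:4](=O)[O:2]/[C:6](N)=[CH:9]\O`. A carbon-oxygen bond forms, a carbon-carbon bond breaks, a carbon-carbon single bond becomes a double bond and a carbon-oxygen double bond becomes a single bond: this step and the other members of its class, steps that start from one molecule, taken from two public data sets and computed anew, share this pattern of bonds. The class takes in which changing bonds share an atom and leaves out all else in a structure; in size the members go up to 10 non-hydrogen atoms.

What is the reactant? It is an open chain of four carbons, running from the methyl carbon through C4 and C9 to C6, with a ketone at C4, a secondary alcohol at C9 and a primary amide at C6. C9 stands between the two carbonyl groups and is bonded to both C4 and C6.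

Which bonds change, and between which atoms? C4-O2 forms and C9-C4 breaks, which places the acetyl group on the amide oxygen. C9-C6 rises to a double bond, and C6-O2 drops to a single bond. At the saddle point, the reacting atoms C4, O2, C6 and C9 form a ring of four atoms.

What is new in the product? O2 now links C4 to C6, giving an ester linkage, and a carbon-carbon double bond joins C6 to C9. C6 bears the amino group and O2, and C9 bears its hydrogen and the hydroxyl group.

Measured from the minimum at the reactant end of the path, the two barriers share one level, B3LYP-D3(BJ)/def2-SVP in the gas phase, which also gave geometries and harmonic frequencies; in this class one molecule passes through the saddle point.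

At absolute zero the vibrations still hold energy, the zero-point energy; its change up to the saddle point corrects the electronic barrier.

-1.4 kcal/mol: that is the correction of this step, whose barrier is 56.6 kcal/mol in electronic energy and 55.2 kcal/mol with zero-point energy.

Over 244 counted steps of the class: a median correction of -2.4 kcal/mol, -3.3 kcal/mol to -1.3 kcal/mol for four in five; this step's correction lies inside that range.

For a further step of the class: its electronic barrier less 2.4 kcal/mol, margin 1.1 kcal/mol: enough in at least four of five counted steps.

Tried on this step: 56.6 kcal/mol with 2.4 kcal/mol taken off comes to 54.2 kcal/mol; the calculation gives 55.2 kcal/mol: 1.0 kcal/mol off, inside the margin.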